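Student: How high is the barrier of this step, and how far does the number differ from level to level?

Tutor: Take the ring of atoms in which the bonds change: in `Cl[C:4]1=[CH:3]C[CH:6]=[CH:8]1.C/[N:1]=[CH:2]/C1OCCO1>>C[N:1]1[C@@H:3]2C[C@@H:6]([CH:8]=[C:4]2Cl)[C@H:2]1C1OCCO1`, the reacting atoms at the saddle point form a ring of six atoms, N1, C2, C6, C8, C4 and C3. The diene is a five-membered ring. Its double bonds are C4-C3 and C6-C8, C8-C4 joins them, and a methylene group links C3 to C6. Chlorine stands on C4. The partner carries its double bond in C2-N1, with a methyl group on N1 and, on C2, a five-membered ring that holds two oxygen atoms. Two bonds form, C6-C2 and C3-N1. C4-C3, C6-C8 and C2-N1 each drop to a single bond, and C8-C4 rises to a double bond. As drawn, from left to right, this step is a hetero-Diels-Alder reaction of a diene with a heterodienophile.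

The saddle point and the minima on both sides were optimised at B3LYP-D3(BJ)/def2-SVP, and every other level is a single point on those geometries. What barrier does each level give for this saddle point? What reaction energy does each level give? And how far does each barrier stand from the one at the geometry's own level?

The setting, unless another is named: electronic energy, B3LYP-D3(BJ)/def2-SVP, the gas phase, with a barrier measured from the separated molecules. The geometry's own level gives a 16.4 kcal/mol barrier above the separated molecules, in electronic energy at B3LYP-D3(BJ)/def2-SVP in the gas phase. Keep the basis set and change the functional, and a single point on those geometries gives a 14.2 kcal/mol barrier above the separated molecules, in electronic energy at PBE0-D3(BJ)/def2-SVP//B3LYP-D3(BJ)/def2-SVP in the gas phase. Change both functional and basis set, and a single point on the same geometries gives a 23.8 kcal/mol barrier above the separated molecules, in electronic energy at ωB97X-D/6-311+G(d,p)//B3LYP-D3(BJ)/def2-SVP in the gas phase.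

Now the two ends of the step, the product against the two starting molecules. The optimised structures themselves give a reaction energy of -21.3 kcal/mol between the separate, relaxed molecules of the two sides, in electronic energy at B3LYP-D3(BJ)/def2-SVP in the gas phase. The next single point gives a reaction energy of -30.3 kcal/mol between the separate, relaxed molecules of the two sides, in electronic energy at PBE0-D3(BJ)/def2-SVP//B3LYP-D3(BJ)/def2-SVP in the gas phase. The remaining one gives a reaction energy of -20.6 kcal/mol between the separate, relaxed molecules of the two sides, in electronic energy at ωB97X-D/6-311+G(d,p)//B3LYP-D3(BJ)/def2-SVP in the gas phase.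

Now set each single point beside the geometry's own level, in the same order. Going from B3LYP-D3(BJ)/def2-SVP to PBE0-D3(BJ)/def2-SVP//B3LYP-D3(BJ)/def2-SVP, in electronic energy in the gas phase, lowers the barrier, counted from the separated molecules, by 2.2 kcal/mol. For the remaining single point, going from B3LYP-D3(BJ)/def2-SVP to ωB97X-D/6-311+G(d,p)//B3LYP-D3(BJ)/def2-SVP, in electronic energy in the gas phase, raises the barrier, counted from the separated molecules, by 7.4 kcal/mol.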